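In `C[C:1]#[N+:2][CH2-:3].C[N:4](C)/[CH:6]=[CH:9]/C=O>>C[C:1]1=[N:2][CH2:3][C@@H:9](C=O)[C@@H:6]1[N:4](C)C`, the bonds to be made are C1-C6 and C3-C9. The step drawn here, read from left to right, is a 1,3-dipolar cycloaddition of a nitrile ylide to an alkene.

What stands on the left-hand side? One molecule is the ylide, a chain of three heavy atoms with a methyl group at one end: C1 carries the methyl group and is triple-bonded to N2, which bears the formal positive charge, and N2 is joined to C3, a methylene end with the formal negative charge. The other molecule is an open-chain alkene: C6 carries the dimethylamino group through N4, C9 carries the aldehyde group, and these two groups stand trans across the C6-C9 double bond.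

What stands on the right-hand side? One neutral molecule, with a five-membered ring of C1, N2, C3, C9 and C6.

Which bonds are new, and which are gone? C1-C6 is a new bond between the methyl-bearing carbon and the amino-bearing carbon, and C3-C9 is a new bond between the methylene end and the aldehyde-bearing carbon. No bond is broken outright. C6-C9 drops to a single bond, C1 and N2 are joined by a double bond, and the formal charges are gone.

What do the reacting atoms carry in the ring? C6 and C9 are stereocentres, each with one hydrogen.

A reaction energy is the difference between the separate, relaxed molecules of the two sides; the comparison is of electronic energies in the gas phase; the two levels differ in how the energy is computed, not in the structures: the geometries are those of B3LYP-D3(BJ)/def2-SVP.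

For this step the calculation gives a reaction energy of -60.1 kcal/mol at M06-2X/def2-TZVP and of -64.7 kcal/mol at ωB97M-V/def2-TZVP: a shift of -4.6 kcal/mol.

For this class (262 counted steps), the median shift is -3.8 kcal/mol and eight of ten fall between -4.3 kcal/mol and -3.4 kcal/mol; among those counted, this step lies under that span.

Given a further step of the class, the estimate of the reaction energy at ωB97M-V/def2-TZVP is the value at M06-2X/def2-TZVP less 3.8 kcal/mol; 0.5 kcal/mol is the margin, as far as that span reaches from the median; the margin is on the shift between the two levels alone, not on how accurate either level is.

For this step the rule yields -60.1 kcal/mol less 3.8 kcal/mol, that is -63.9 kcal/mol; the value computed at ωB97M-V/def2-TZVP is -64.7 kcal/mol, 0.8 kcal/mol away, outside the margin.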